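`O=C(C(F)(F)F)[C:7]1=[CH:3][C@H:6](c2ccccc2)[S:1](=O)(=O)[CH2:9]1`

Phenyl on C6, a trifluoroacetyl group on C7, two oxygens on S1: those are the substituents to keep in view in `O=C(C(F)(F)F)[C:7]1=[CH:3][C@H:6](c2ccccc2)[S:1](=O)(=O)[CH2:9]1>>O=C(C(F)(F)F)[C:7](/[CH:3]=[CH:6]\c1ccccc1)=[CH2:9].O=[S:1]=O`. As drawn, from left to right, this step is a cheletropic loss of sulfur dioxide from a 3-sulfolene to a diene.

Note to self, left side first. It is one molecule, a five-membered ring of one sulfur and four carbons with one double bond in the ring. The ring bonds as drawn: S1 to C6 and to C9, C6 to C3, C3 to C7 by the double bond, C7 to C9. C6 also has one hydrogen and is a drawn stereocentre. C3 has one hydrogen and C9 has two. C7 has none, and its ring-external partner is the ketone carbon of the trifluoroacetyl group.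

Right side: two molecules, an open-chain diene and sulfur dioxide. C6-S1 breaks and C9-S1 breaks, and S1 leaves with both its oxygens. No new bond joins atoms that were apart on the left. C6-C3 rises to a double bond, C7-C9 rises to a double bond, and C3-C7 drops to a single bond. The carbon chain of the diene is C9 to C7 to C3 to C6. C9 is now a terminal methylene, and C7 is an inner diene carbon bearing the trifluoroacetyl group. C6 has lost its stereocentre status, and the C6-C3 double bond is drawn cis, with C7 and the phenyl group on the same side.

The comparison is of electronic energies in the gas phase; by reaction energy is meant the difference between the separate, relaxed molecules of the two sides; the two levels differ in how the energy is computed, not in the structures: the geometries are those of B3LYP-D3(BJ)/def2-SVP. From M06-2X/def2-TZVP to ωB97M-V/def2-TZVP this step's reaction energy goes from 17.8 kcal/mol to 19.0 kcal/mol, a shift of +1.2 kcal/mol. Over 493 counted steps of this class, the shift has its median at +0.8 kcal/mol; +0.4 kcal/mol to +1.5 kcal/mol holds eight of ten; among those counted, this step lies inside that span. On a further step of the class, add 0.8 kcal/mol to its reaction energy at M06-2X/def2-TZVP to estimate the one at ωB97M-V/def2-TZVP, usually to within 0.7 kcal/mol, as far as that span reaches from the median; such a margin covers the move from one level to the other and says nothing of the error left at the second. On this step: 17.8 kcal/mol plus 0.8 kcal/mol gives 18.6 kcal/mol, against 19.0 kcal/mol at ωB97M-V/def2-TZVP, 0.4 kcal/mol away, inside the margin.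

How often such an estimate holds was counted on some computed cases of the class; for further cases it may hold less often.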